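What has to break in this ring, and how far has it gone at the transition state? I start from the drawing: `F[c:1]1nc[cH:6][n:8][n:2]1.CCC(=O)C(C)(C)[C:3]#[CH:4]>>CCC(=O)C(C)(C)[c:3]1[cH:6]cn[c:1](F)[cH:4]1.[N:8]#[N:2]`. As drawn, from left to right, this step is a Diels-Alder reaction of a triazine or pyridazine with an alkyne in which dinitrogen leaves in the same kinetic step. From the saddle point the path followed at this level leads down to the aromatic ring and dinitrogen and passes the bicyclic adduct's geometry without stopping at a minimum. I name the players. Partner A is `F[c:1]1nc[cH:6][n:8][n:2]1`, which bears C1, N2, C6 and N8, and partner B is `[CH:4]#[C:3]C(C)(C)C(=O)CC`, which bears C3 and C4.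

Partner A is a six-membered ring with three nitrogens. Fluorine sits on C1 and hydrogen on C6. N2 and N8 are neighbours. Partner B ends in hydrogen at C4, and C3 carries a quaternary carbon with two methyl groups and an ethyl ketone. I read off the changes. C1-C4 forms and C6-C3 forms. C1-N2 breaks and N8-C6 breaks. N2 and N8 leave as dinitrogen, and the product ring holds one nitrogen, with fluorine still on C1. Three things stay open. How far apart are the reacting atoms at the saddle point? Do the carbon-nitrogen bonds go with the new bonds or trail them? Which partner pays for the shape?

I take the geometry now. The optimised structure has lengths of 2.06 Å for C1-C4 and 2.27 Å for C6-C3 and 1.38 Å for C1-N2 and 1.38 Å for N8-C6 at the transition state. The path starts with C1-N2 at 1.32 Å at the reactant end of the path and N8-C6 at 1.33 Å.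

I turn to bond orders. Charges are IAO charges and bond orders are Wiberg bond orders in the IAO basis, at B3LYP-D3(BJ)/def2-SVP. On the forming side, C1-C4 stands at 28% of its change in bond order at the transition state, and C6-C3 stands at 22% of its change in bond order. On the breaking side, C1-N2 stands at 16% of its change in bond order, and N8-C6 stands at 14% of its change in bond order. The four forming and breaking bonds have made 20% of their change in bond order on average, and the transition state is early. For the timing I commit to this: along the path C1-N2 lags behind C1-C4, and along the path N8-C6 lags behind C6-C3. Along the path C1-N2 and N8-C6 change together. The path runs in two stages through a single transition state, with no minimum between them.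

Which way does charge move? Partner B has given up 0.08 e of charge at the transition state, and partner A has taken up 0.08 e of charge at the transition state.

Now the climb. Unless something else is named, barriers are counted from the separated molecules and given in electronic energy, in the gas phase, at ωB97X-D/def2-SVP//B3LYP-D3(BJ)/def2-SVP. The calculation arrives at a barrier that comes to 20.0 kcal/mol in electronic energy above the separated molecules at ωB97X-D/def2-SVP//B3LYP-D3(BJ)/def2-SVP in the gas phase. What does bending each partner cost? The 24.0 kcal/mol of electronic energy to distort partner A, the 13.7 kcal/mol of electronic energy to distort partner B and the electronic interaction energy of -20.9 kcal/mol between them add up to the barrier of 16.8 kcal/mol in electronic energy above the separated molecules at B3LYP-D3(BJ)/def2-SVP in the gas phase. Where does the step end? It ends with a reaction energy of -102.2 kcal/mol in electronic energy between the separate, relaxed molecules of the two sides at ωB97X-D/def2-SVP//B3LYP-D3(BJ)/def2-SVP in the gas phase.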